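What does a single hydroxyl group, put on a methyl carbon beside a reacting atom, do to the closing of a five-membered ring?

The hydroxymethyl member is drawn as `c1ccc([N-:4][N+:3]#[CH:2])cc1.C[C:9](CO)=[CH2:8]>>C[C@:9]1(CO)[N:4](c2ccccc2)[N:3]=[CH:2][CH2:8]1`. In the first partner, C2 carries one hydrogen, N3 bears the formal positive charge, and N4 bears the formal negative charge and the phenyl ring. In the second partner, C8 is the methylene end of the alkene and C9 is its substituted end. Two bonds form in the same step, C2-C8 and N4-C9, while C2-N3 drops from a triple to a double bond and C8-C9 drops to a single bond. The methyl member has `[CH2:8]=[C:9](C)C` in the place of `[CH2:8]=[C:9](C)CO`, and everything else stays as drawn. The varied group therefore sits directly on C9, an atom that gains a bond, while C8 carries only hydrogens. Does the barrier respond to this change? Does the effect stay at N4-C9, or does it reach C2-C8 at the other end of the alkene?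

The barrier comes first. Here the level is ωB97M-V/def2-TZVP//B3LYP-D3(BJ)/def2-SVP in the gas phase, energies are told in electronic energy and a barrier is measured from the separated molecules, save where something else is named. In the calculation, going from the methyl member to the hydroxymethyl member lowers the barrier in electronic energy above the separated molecules at ωB97M-V/def2-TZVP//B3LYP-D3(BJ)/def2-SVP in the gas phase by 4.3 kcal/mol, from 7.0 kcal/mol to 2.7 kcal/mol.

What do the two transition states look like? The charges are IAO charges and the bond orders are of Wiberg's kind, in the IAO basis, at B3LYP-D3(BJ)/def2-SVP. In each member the reacting atoms form a ring of five atoms, and the transition state is early in both members.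

The changed group stands on C9. The bond to ask about at that atom is N4-C9, and then comes C2-C8. How much of its change has each bond made, and what charge sits on N4 and on C8? The two members are about the same in the share of its change in bond order that C2-C8 has made, the share of its change in bond order that N4-C9 has made, the charge on N4 and the charge on C8, all at the transition state.

That leaves the charges on the two carbons at the ends of the new bonds. At C9, the atom that carries the varied group, the charge on C9 at the transition state of the hydroxymethyl member, 0.03 e, is more negative than that at the transition state of the methyl member, 0.06 e. At C2, the atom of the first partner that meets C8, the charge on C2 at the transition state of the hydroxymethyl member, -0.09 e, is more positive than that at the transition state of the methyl member, -0.12 e.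

Where does the step end? The products are the rings `C[C@@:9]1(CO)[CH2:8][CH:2]=[N:3][N:4]1c1ccccc1` and `C[C:9]1(C)[CH2:8][CH:2]=[N:3][N:4]1c1ccccc1`, each with C9 bonded to N4 and C8 bonded to C2. For these two rings, the reaction energy in electronic energy between the separate, relaxed molecules of the two sides at ωB97M-V/def2-TZVP//B3LYP-D3(BJ)/def2-SVP in the gas phase for the hydroxymethyl member, -70.7 kcal/mol, is lower than that for the methyl member, -65.7 kcal/mol.

One question remains: how do the two barriers stand in the energies of the method that produced the geometries? There, the barrier in electronic energy above the separated molecules at B3LYP-D3(BJ)/def2-SVP in the gas phase for the methyl member, 2.6 kcal/mol, is higher than that for the hydroxymethyl member, -4.2 kcal/mol.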